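A: Read the groups off the drawing: `COC(=O)[C:7]1=[CH:5][CH:8]=[CH:2][C@@H:3]1[SiH3:1]>>COC(=O)[C:7]1=[CH:3][C@@H:2]([SiH3:1])[CH:8]=[CH:5]1`. On the left the silyl group sits on C3, a ring carbon that also carries one hydrogen.

B: And the neighbours of C3?

A: C3 has two ring neighbours. One is C7, which carries the methyl ester group. The other is C2, which carries one hydrogen. C5 and C8 complete the ring, and each of them carries one hydrogen as well. The ring is five-membered on both sides of the arrow.

B: What has changed on the right?

A: The silyl group now stands on C2, whose ring neighbours are C3 and C8. C3 is left with its hydrogen. So Si1-C2 forms and Si1-C3 breaks. The ring bonds change as well. C3-C7 rises to a double bond, and C8-C5 rises to a double bond. C2-C8 drops to a single bond, and C5-C7 drops to a single bond. C7 keeps the ester group on both sides, and no bond inside that group stands among those that change.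

A: The step drawn here, read from left to right, is a [1,5]-sigmatropic shift of a silyl group around a cyclopentadiene ring.

B: Then the open questions are these. Where on the path does the transition state lie? How high is the barrier? Do Si1-C2 and Si1-C3 change together or one after the other? And where does the product end lie relative to the reactant end?

A: Let us walk along the path and take them as they come. What follows is electronic energy at B3LYP-D3(BJ)/def2-SVP in the gas phase wherever nothing else is named, with each barrier counted from the minimum at the reactant end of the path. The bond orders are of Wiberg's kind, in the IAO basis and the charges are IAO charges.

B: Take the silicon and its two ring carbons near the start of the stretch. Where do they stand?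

A: In the calculation, at 1% of the stretch of the path in which the bonds change the electronic energy at B3LYP-D3(BJ)/def2-SVP in the gas phase is 3.6 kcal/mol above the minimum at the reactant end of the path, with Si1-C2 at 2.56 Å (bond order 0.08), Si1-C3 at 1.95 Å (0.76).

B: Now the top of the climb. Where on the path does it come?

A: The transition state comes at 44% of the stretch of the path in which the bonds change. Judged by how far the bond changes have come, the transition state is central.

B: And its height?

A: The climb comes out as a 14.6 kcal/mol barrier in electronic energy above the minimum at the reactant end of the path at B3LYP-D3(BJ)/def2-SVP in the gas phase. Beside that stands a 12.5 kcal/mol barrier in electronic energy above the minimum at the reactant end of the path at ωB97M-V/def2-TZVP//B3LYP-D3(BJ)/def2-SVP in the gas phase.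

B: Back to the two bonds at silicon. Do they change together or one after the other?

A: Si1-C2 is half changed at 44% of the stretch of the path in which the bonds change. Si1-C3 is half changed at 44% of that stretch.

B: How many stages does the path run through? Is there an intermediate anywhere on it?

A: The path runs in one stage.

B: Look at the silicon and its two ring carbons once more, beyond the saddle point. Where do they stand there, and how much energy is still to come off?

A: The computed path has it that at 76% of the stretch of the path in which the bonds change the electronic energy at B3LYP-D3(BJ)/def2-SVP in the gas phase is 7.9 kcal/mol above the minimum at the reactant end of the path, with Si1-C2 at 1.97 Å (bond order 0.72), Si1-C3 at 2.47 Å (0.11). At 76% of that stretch the path is not yet at its end: the energy there lies 5.4 kcal/mol above the minimum at the product end of the path. The step as a whole carries a reaction energy in electronic energy between the minima at the two ends of the path at B3LYP-D3(BJ)/def2-SVP in the gas phase that comes to 2.5 kcal/mol.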